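The forecaster thought the alkene in this drawing the place to begin: `C=C[N:1]=[N+:7]=[N-:8].CN(C)/[CH:2]=[CH:3]/C#N>>C=C[N:1]1[N:7]=[N:8][C@H:3](C#N)[C@H:2]1N(C)C`. As drawn, from left to right, this step is a 1,3-dipolar cycloaddition of an azide to an alkene. Partner A is `C=C[N:1]=[N+:7]=[N-:8]`, which bears N1, N7 and N8, and partner B is `CN(C)/[CH:2]=[CH:3]/C#N`, which bears C2 and C3. What can be read from the drawing alone is plain enough. The product ring holds five atoms, N1, N7, N8, C3 and C2, and two new bonds must close it, N1-C2 and N8-C3. The dimethylamino group stands on C2 and the cyano group on C3.

What could anyone infer beyond that? The forecaster reasoned that the dimethylamino group would push its lone pair into the double bond and give C3 the largest lobe of the occupied orbital. It assumed that partner A would be the electron-poor molecule, with the largest lobe of its empty orbital on N8. The main interaction should therefore couple N8 with C3. From this one would expect N8-C3 to be the advanced bond at the saddle point, and N1-C2 should trail it and stay long. The forecaster inferred that an amino-activated alkene would leave a small orbital gap and a barrier well below that of a simple alkene. It also expected a strongly exothermic step. Such a step should have its saddle point on the reactant side, so the forecaster judged the transition state to be early.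

Each of those claims needs its own test, and the geometry comes first. The saddle point in the calculation carries a single imaginary frequency of 354i cm-1. How long is the bond from the terminal nitrogen N8 to C3 there? The optimised structure has N8-C3 measuring 1.97 Å at the transition state. The forecast of 2.05 Å for N8-C3 is 0.08 Å longer than the calculated value and counts as a hit. And the bond at the other end of the ring? Here the structure has N1-C2 measuring 2.22 Å. The forecast of 2.48 Å for N1-C2 is 0.26 Å longer than the calculated value. A length needs a yardstick, and the product supplies N8-C3 measuring 1.50 Å at the product end of the path and N1-C2 measuring 1.49 Å.

Lengths alone leave open how far each bond has come, so a second measure is needed. In what comes next, the bond orders are of Wiberg's kind, in the IAO basis and the charges are IAO charges, at B3LYP-D3(BJ)/def2-SVP. The saddle point carries a bond order of 0.49 for N8-C3 at the transition state and a bond order of 0.27 for N1-C2. N8-C3 stands at 51% of its change in bond order, and N1-C2 stands at 29% of its change in bond order. On average the two forming bonds stand at 40% of their change in bond order. What of the bonds present from the start? The same structure has a bond order of 1.26 for C2-C3 and a bond order of 1.34 for N1-N7. Where on the path, then, does this saddle point lie? The blind forecast that the transition state would be early holds: this is an early transition state. How does the path itself run? Along the path the bonds change in one stage, and along the path N8-C3 changes before N1-C2.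

Does charge pass between the two molecules on the way up? Partner B has given up 0.25 e of charge at the transition state, and partner A has taken up 0.25 e of charge at the transition state. Which pair of frontier orbitals stands closer? The gap from the HOMO of partner B to the LUMO of partner A at B3LYP-D3(BJ)/def2-SVP, 4.8 eV, is smaller than the gap from the HOMO of partner A to the LUMO of partner B at B3LYP-D3(BJ)/def2-SVP, 6.2 eV.

That leaves the energies, and a careful reader will first ask what they are counted from. For all that follows, the setting, unless another is named: electronic energy, B3LYP-D3(BJ)/def2-TZVP//B3LYP-D3(BJ)/def2-SVP, the gas phase, with a barrier measured from the separated molecules. Between the two ends of the step stands a reaction energy of -8.6 kcal/mol between the separate, relaxed molecules of the two sides, in electronic energy at B3LYP-D3(BJ)/def2-TZVP//B3LYP-D3(BJ)/def2-SVP in the gas phase. What does it cost to bring the partners into shape, and what comes back from their contact? The 28.7 kcal/mol of electronic energy to distort partner A, the 10.7 kcal/mol of electronic energy to distort partner B and the electronic interaction energy of -24.7 kcal/mol between them add up to the barrier of 14.7 kcal/mol in electronic energy above the separated molecules at B3LYP-D3(BJ)/def2-SVP in the gas phase. Does a surrounding medium move that figure? Going from the gas phase to the SMD (solvation model based on density) continuum model of acetonitrile at B3LYP-D3(BJ)/def2-SVP, in electronic energy, moves the barrier, counted from the separated molecules, by 0.9 kcal/mol: the two values count as about the same. Does another functional with its own basis set change the height? A further check brings a barrier that comes to 18.8 kcal/mol above the separated molecules, in electronic energy at ωB97X-D/6-311+G(d,p)//B3LYP-D3(BJ)/def2-SVP in the gas phase. For the height itself, the calculation arrives at a barrier that comes to 18.2 kcal/mol above the separated molecules, in electronic energy at B3LYP-D3(BJ)/def2-TZVP//B3LYP-D3(BJ)/def2-SVP in the gas phase. The blind forecast of 13.0 kcal/mol for the barrier in electronic energy above the separated molecules at B3LYP-D3(BJ)/def2-TZVP//B3LYP-D3(BJ)/def2-SVP in the gas phase lies 5.2 kcal/mol under the calculated value. With the geometries unchanged, a better level, ωB97M-V/def2-TZVP, gives this step a barrier of 19.8 kcal/mol and a reaction energy of -19.8 kcal/mol.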